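In `CC(C)C/[CH:1]=[CH:2]\[CH2:3][N:5]=[N+:4]=[N-:7]>>CC(C)C[C@@H:1]([CH:2]=[CH2:3])[N:7]=[N+:4]=[N-:5]`, the reactant has an isobutyl group and one hydrogen on C1, at one end of the C1-C2 double bond. C2 bears one hydrogen and is joined to the methylene carbon C3, and the isobutyl group and C3 are drawn cis across that double bond. C3 carries the azide chain through N5. This chain runs N5, N4, N7, with the formal positive charge on N4 in the middle and the formal negative charge on the terminal N7. As drawn, from left to right, this step is a [3,3]-sigmatropic shift of an allylic azide (Winstein rearrangement). C1 and C3 are the two ends of the allyl unit, and N5 and N7 are the two ends of the azide chain. The new bond N7-C1 forms at the alkene carbon that bears the isobutyl group, and N5-C3 breaks. C3-C2 rises to a double bond, and C2-C1 drops to a single bond. In the product, C1 is a stereocentre drawn with one configuration, bearing a vinyl group that ends in the methylene carbon C3 and an azide attached through N7. The formal negative charge stands on N5, the new terminal atom of the chain. In this class one molecule passes through the saddle point; level, geometries and harmonic frequencies: B3LYP-D3(BJ)/def2-SVP, gas phase; both barriers count from the reactant at its lowest located minimum. To the electronic barrier is added the change in zero-point energy, the energy that a molecule's vibrations keep even at absolute zero. This step's barrier: 24.6 kcal/mol in electronic energy, 23.4 kcal/mol with zero-point energy; the correction is -1.2 kcal/mol. -1.3 kcal/mol is the median correction over 141 of the class's steps, and -1.6 kcal/mol to -1.1 kcal/mol holds four in five of them; the step told here lies inside that range. For a further step of the class: its electronic barrier less 1.3 kcal/mol, margin 0.3 kcal/mol: enough in at least four of five counted steps. For this step the median correction gives 23.3 kcal/mol, the computed barrier 23.4 kcal/mol: a gap of 0.1 kcal/mol, inside the margin.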